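What has to happen to the bonds in `C=C[C:4](C)=[C:1]=O.C1C[CH:6]=[CH:9]O1>>C=C[C@:4]1(C)[C:1](=O)[C@H:6]2CCO[C@@H:9]12`, and what barrier goes with it?

The step drawn here, read from left to right, is a [2+2] cycloaddition of a ketene with an alkene to a cyclobutanone.

Two bonds have to be made, C4-C9 and C1-C6. Nothing is severed outright, but two double bonds are given up: C4-C1 drops to a single bond, and C6-C9 drops to a single bond.

Take the left-hand molecule, `C=C[C:4](C)=[C:1]=O`, on its own. C1 carries two double bonds, one to C4 and one to the oxygen, and it bears nothing else. C4 is the substituted end of the ketene: beyond its double bond to C1 it bears a methyl group and a vinyl group, and it has no hydrogen.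

The right-hand molecule, `[CH:6]1=[CH:9]OCC1`, is 2,3-dihydrofuran, a five-membered ring of four carbons and one oxygen. Its one double bond is C6-C9. C9 bears a hydrogen and is bonded to the ring oxygen. C6 bears a hydrogen and is bonded to a ring methylene group, and a second methylene group leads on to the oxygen.

The pairing as drawn joins C4 to C9, the carbon next to the ring oxygen, and C1 to C6. That gives `C=C[C@:4]1(C)[C:1](=O)[C@H:6]2CCO[C@H:9]21`. Its new ring is a cyclobutanone made of C4, C1, C6 and C9, fused to the five-membered ring along C6-C9. C4 now has four carbon neighbours: the methyl group, the vinyl group, C1 and C9. C1 is the ketone carbon between C4 and C6. The drawn product has defined configuration at C4, C6 and C9.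

Electronic energies in the gas phase, barriers from the separated molecules; both levels on geometries from B3LYP-D3(BJ)/def2-SVP.

11.9 kcal/mol at B3LYP/def2-SVP, 4.9 kcal/mol at B3LYP-D3(BJ)/def2-SVP: this step's barrier moves by -7.0 kcal/mol between the two.

Eight of ten of the 87 steps of its class computed alike show a move between -7.0 kcal/mol and -5.3 kcal/mol, with a median of -6.1 kcal/mol: this step lies at the lower edge of that span.

The barrier at B3LYP/def2-SVP with the class's median added came within 0.9 kcal/mol of the barrier at B3LYP-D3(BJ)/def2-SVP in eight of ten or more of these steps: allow for as much on a next step of the class.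

For this step too the sum came within the allowance: 5.8 kcal/mol, 0.9 kcal/mol from its barrier at B3LYP-D3(BJ)/def2-SVP; without the median added the miss is 7.0 kcal/mol; this step is itself among the 87 steps counted.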